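Seeing `C=C/[CH:5]=[N+:8](/C)[CH2-:3].OC[C:4]#[CH:1]>>C=C[C@H:5]1[N:8](C)[CH2:3][CH:1]=[C:4]1CO`, the forecaster thought of a three-atom dipole closing across a triple bond. The step drawn here, read from left to right, is a 1,3-dipolar cycloaddition of an azomethine ylide to an alkyne. Partner A is `C=C/[CH:5]=[N+:8](\[CH2-:3])C`, which bears C3, C5 and N8, and partner B is `[CH:1]#[C:4]CO`, which bears C1 and C4.

I start with what the drawing gives me. C5 carries the vinyl group and a double bond to N8. N8 carries the methyl group and the positive charge. C3 is the methylene end and carries the negative charge. On the other molecule, C4 carries the hydroxymethyl group, and C1 is the terminal alkyne carbon. I fix the two new bonds: C5-C4 forms and C3-C1 forms. The ring closes through C5, N8, C3, C1 and C4, which makes five atoms. C5-N8 drops to a single bond. The triple bond between C1 and C4 ends as the double bond of the ring.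

Now I follow the forecaster, one question at a time. First the height of the barrier. The forecaster judged partner A to be unstabilised and electron-rich. It judged partner B to be essentially unactivated. The forecaster reasoned that the charge separation in partner A would make it eager to collapse into two new bonds. It expected a barrier below that of a cycloaddition between two neutral closed-shell partners.

Next the two distances. The forecaster judged C3 to be the most nucleophilic and most accessible end of partner A. It thought C1 the most accessible end of partner B. It expected C3-C1 to be the shorter forming bond at the saddle point. The forecaster reasoned that the vinyl group on C5 would stabilise that carbon and hold C5-C4 distinctly longer.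

Last the look of the saddle point. The forecaster reasoned that a strongly exothermic ring closure should give an early transition state. It expected both distances to be long, with the product geometry only beginning to take shape.

I have the forecast. I turn to the calculation. The path runs in one stage. I need energies now. Unless something else is named, barriers are counted from the separated molecules and given in electronic energy, in the gas phase, at ωB97M-V/def2-TZVP//B3LYP-D3(BJ)/def2-SVP. I take the climb from the bound pair: the calculation gives a barrier of 5.1 kcal/mol in electronic energy above the complex of the two partners at ωB97M-V/def2-TZVP//B3LYP-D3(BJ)/def2-SVP in the gas phase. The second figure is a barrier of -0.9 kcal/mol in electronic energy above the separated molecules at ωB97M-V/def2-TZVP//B3LYP-D3(BJ)/def2-SVP in the gas phase. On the height of the step, the blind forecast of 11.0 kcal/mol for the barrier in electronic energy above the separated molecules at ωB97M-V/def2-TZVP//B3LYP-D3(BJ)/def2-SVP in the gas phase proved 11.9 kcal/mol too high. The minus sign means that the saddle point lies below the separated molecules, which first bind to a complex 6.0 kcal/mol below them. For the step as a whole, I write down a -83.9 kcal/mol reaction energy in electronic energy between the separate, relaxed molecules of the two sides at ωB97M-V/def2-TZVP//B3LYP-D3(BJ)/def2-SVP in the gas phase.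

What does the bending of each molecule cost? The electronic distortion energy of partner A at B3LYP-D3(BJ)/def2-SVP in the gas phase, 5.4 kcal/mol, and that of partner B, 6.2 kcal/mol, are about the same. Against that cost I set an electronic interaction energy of -14.7 kcal/mol between the two distorted partners at the transition state at B3LYP-D3(BJ)/def2-SVP in the gas phase. Which way does charge move? The orbitals come first: the gap from the HOMO of partner A to the LUMO of partner B at B3LYP-D3(BJ)/def2-SVP, 4.7 eV, is smaller than the gap from the HOMO of partner B to the LUMO of partner A at B3LYP-D3(BJ)/def2-SVP, 6.5 eV. I need the yardstick. The bond orders are of Wiberg's kind, in the IAO basis and the charges are IAO charges, at B3LYP-D3(BJ)/def2-SVP. The charge count is next: partner A has given up 0.13 e of charge at the transition state, and partner B has taken up 0.13 e of charge at the transition state.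

Now the geometry. I begin at C5. The optimised structure has C5-C4 at 2.64 Å at the transition state. The forecast of 2.42 Å for C5-C4 proved 0.22 Å too short. I move to the methylene end. Here the saddle point shows C3-C1 at 2.34 Å. For this second distance, the forecast of 2.20 Å for C3-C1 proved 0.14 Å too short, which counts as a hit. For scale, I set beside them C5-C4 at 1.52 Å at the product end of the path and C3-C1 at 1.50 Å. The motion across the saddle is a single imaginary frequency of 302i cm-1. C5-C4 makes up 25% of the stretching of the two forming bonds in the imaginary mode, and C3-C1 makes up 75% of the stretching of the two forming bonds in the imaginary mode.

One question remains: how far have the bonds come? The new bonds stand as C5-C4 with a bond order of 0.15 at the transition state and C3-C1 with a bond order of 0.26. C5-C4 has made 14% of its change in bond order, and C3-C1 has made 24% of its change in bond order. On average the two forming bonds stand at 19% of their change in bond order. The bonds that the partners bring stand as C5-N8 with a bond order of 1.28, C4-C1 with a bond order of 2.60 and N8-C3 with a bond order of 1.33. I note a synchronicity of 0.75 at the transition state. Now the look of the saddle point as a whole: the blind forecast that the transition state would be early holds: the saddle point is early.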